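The bonds to be made and broken in `CC(=O)[CH:3]=[N+:8]=[N-:6].CC(=O)[C:4](C)=[CH2:7]>>CC(=O)[C@H:3]1[N:8]=[N:6][C@:4](C)(C(C)=O)[CH2:7]1` are these: C3-C7 and N6-C4 form, C3-N8 and C7-C4 drop to a single bond, and no bond breaks. The partner `CC(=O)[CH:3]=[N+:8]=[N-:6]` is a diazo ketone: C3 carries a hydrogen and an acetyl group and is doubly bonded to N8, which bears a formal plus charge and is doubly bonded in turn to N6, which bears a formal minus charge. The chain of C3, N8 and N6 thus has two ends, C3 and N6, open to new bonds. The partner `[CH2:7]=[C:4](C)C(C)=O` is an enone: its double bond C7-C4 joins a methylene end, C7, to C4, which carries a methyl group and an acetyl group. Three atoms of one partner and two of the other make a ring of five atoms, and the product is `CC(=O)[C@@H:3]1[CH2:7][C@@:4](C)(C(C)=O)[N:6]=[N:8]1`. Each end of the chain has two alkene carbons to choose from. The drawn product has the orientation in which C3 meets the methylene end and N6 meets the substituted carbon C4. Read round the product, the ring runs C3, N8, N6, C4, C7 and back to C3. C3 keeps its hydrogen and its acetyl group, and C4 now holds N6, C7, the methyl group and the acetyl group. Both C3 and C4 are stereocentres as drawn. N8-N6 is drawn as a double bond on both sides of the arrow, and the formal charges on N8 and N6 are gone from the product. Neither acetyl group has a bond that changes as drawn, and every atom of both partners stays in the product. What remains is the height of the barrier to this ring closure.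

Energies are electronic, at B3LYP-D3(BJ)/def2-SVP; the barrier is counted from the complex of the two partners; each number in a solvent rests on single points at the gas-phase geometries and is set against the gas phase; 0.5 kcal/mol or less counts as about the same. The calculation gives this cycloaddition a barrier of 20.9 kcal/mol in the gas phase. At the saddle point the reacting atoms C3, N8, N6, C4 and C7 form a ring of five atoms. In the conductor-like model acetonitrile lowers the barrier by 2.3 kcal/mol and toluene lowers it by 1.2 kcal/mol. In SMD acetonitrile lowers the barrier by 3.3 kcal/mol and toluene lowers it by 2.1 kcal/mol. The two continuum models part most for acetonitrile: SMD gives a barrier 1.0 kcal/mol lower than the conductor-like model. By charge is meant the IAO charge. The labelled atoms are C3, N8 and N6 of the diazo unit and C4 and C7 of the alkene unit, and at them C3-C7 and N6-C4 form and C3-N8 and C7-C4 drop to a single bond. Signs aside, the labelled atoms bear 0.23 e less charge at the transition state than at the reactant end of the path. In every 100 steps computed alike whose labelled atoms bear over 0.10 e less charge, signs aside, at the transition state, acetonitrile in the conductor-like model lowers the barrier in 31, raises it in 33 and leaves it about the same in 36: this step belongs to the 31 with the lower barrier; in SMD acetonitrile lowers this step's barrier.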